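`COC(=O)CC(C)(C)[c:3]1[n:6][s:4][c:5](=O)[o:7]1`

The ring carbon C3 bears a quaternary carbon with two methyl groups and a methylene group that leads on to a methyl ester. In the five-membered ring, C3 is bonded to N6 and O7, N6 to S4, and S4 to C5, and C5 carries an exocyclic carbonyl oxygen and closes the ring through O7. The step is drawn as `COC(=O)CC(C)(C)[c:3]1[n:6][s:4][c:5](=O)[o:7]1>>COC(=O)CC(C)(C)[C:3]#[N+:6][S-:4].O=[C:5]=[O:7]`. The step drawn here, read from left to right, is a loss of carbon dioxide from a 1,3,4-oxathiazol-2-one to a nitrile sulfide.

Two ring bonds must break, C3-O7 and S4-C5, and no bond forms. C5 leaves with both its oxygens as carbon dioxide, while C3, N6 and S4 stay joined as a chain, drawn with a positive charge on N6 and a negative charge on S4.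

From the structures, the substituent on C3 should be electronically fairly innocent. The forecaster reasoned that the ring itself would control the barrier. It argued that the ring would have to sacrifice part of its delocalisation before the new pi system of the dipole was established. From that the forecaster inferred a definite height for the barrier. The two breaking bonds should differ. The forecaster pictured S4-C5 as a long and weak link from a large soft sulfur to a carbonyl carbon. Stretching it would free the carbon dioxide fragment and would place charge on sulfur, where the developing ylide should stabilise it. The forecaster expected the shorter and stronger C3-O7 to lag behind, so S4-C5 should lead. Both changes should still belong to one concerted event with a single transition state and no intermediate. The forecaster reasoned that the fragments would lie high in energy relative to the ring, so the transition state should be late and should resemble the products.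

In what follows, energies are given in electronic energy at B3LYP-D3(BJ)/def2-SVP in the gas phase, unless something else is named, and a barrier is counted from the minimum at the reactant end of the path. Throughout, charges are IAO charges and bond orders are Wiberg bond orders in the IAO basis.

The two bonds to watch on the climb are C3-O7 and S4-C5: 27% into the stretch of the path in which the bonds change, the electronic energy at B3LYP-D3(BJ)/def2-SVP in the gas phase stands at 25.8 kcal/mol above the minimum at the reactant end of the path; C3-O7 is 1.79 Å long (bond order 0.59), S4-C5 is 2.02 Å long (0.76). Where does the transition state lie? The transition state lies at 48% of the stretch of the path in which the bonds change. On its position, the blind forecast that the transition state would be late holds: the two breaking bonds have made 63% of their change in bond order at the transition state, on average: by that measure (under 40% early, over 60% late) it is late; where it lies on the way, in per cent of the stretch, is another measure.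

How high is the saddle point? The calculation arrives at a barrier in electronic energy above the minimum at the reactant end of the path at ωB97M-V/def2-TZVP//B3LYP-D3(BJ)/def2-SVP in the gas phase that comes to 39.6 kcal/mol. The path's own energies give a barrier in electronic energy above the minimum at the reactant end of the path at B3LYP-D3(BJ)/def2-SVP in the gas phase that comes to 32.9 kcal/mol. The blind forecast of 32.0 kcal/mol for the barrier in electronic energy above the minimum at the reactant end of the path at B3LYP-D3(BJ)/def2-SVP in the gas phase came out 0.9 kcal/mol too low, which counts as a hit.

Do the two bonds change together or one after the other? The blind forecast that S4-C5 would change before C3-O7 along the path does not hold: along the path S4-C5 lags behind C3-O7. C3-O7 is half changed at 31% of the stretch of the path in which the bonds change, and S4-C5 is half changed at 48% of that stretch. For the shape of the path, the blind forecast that the path would run in one stage holds: along the path the bonds change in one stage.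

Past the saddle point, C3-O7 and S4-C5 come up once more: 74% into the stretch of the path in which the bonds change, the electronic energy at B3LYP-D3(BJ)/def2-SVP in the gas phase stands at 27.0 kcal/mol above the minimum at the reactant end of the path; C3-O7 is 2.32 Å long (bond order 0.06), S4-C5 is 2.47 Å long (0.25). At 74% of that stretch the path is not yet at its end: the energy there lies 18.9 kcal/mol above the minimum at the product end of the path. The step comes with a reaction energy of 8.1 kcal/mol in electronic energy between the minima at the two ends of the path at B3LYP-D3(BJ)/def2-SVP in the gas phase.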